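Picture what the forecaster had on the desk: the two drawn molecules, the list of bonds that change, and the question. It had no geometry, no energy and no bond order. You are in the same position for the next few minutes, so look at the drawing with me: `C/[N:2]=[CH:4]/C.[OH:9][CH2:3][CH3:8]>>[O:9]=[CH2:3].C[NH:2][CH:4](C)[CH3:8]`.

Who is who? To fix the names, partner A is `[CH3:8][CH2:3][OH:9]`, which bears H9, C3, C8 and O9, and partner B is `C/[CH:4]=[N:2]/C`, which bears N2 and C4. What has to happen? The hydroxyl hydrogen H9 leaves O9 and goes to N2, so O9-H9 breaks and H9-N2 forms. The methyl carbon C8 leaves C3 and goes to C4, so C3-C8 breaks and C8-C4 forms. What remains of the alcohol is `C=O`, and the imine ends as the amine `CNC(C)C`. The reacting atoms close a ring of six atoms at the saddle point.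

How did the reasoning go from there? The forecaster reasoned that moving a methyl group between two carbons inside a ring would be costly. It thought that the migrating carbon would have to sit between C3 and C4 with partial bonds to both, and that a tetrahedral carbon would tolerate this poorly. It argued that neither partner should help, since the substituents on C3 and C4 would give no stabilisation and no pull. The forecaster judged that the nitrogen would accept the proton readily enough, but that this could not pay for the carbon migration. A very high barrier was therefore expected. The forecaster assumed that the bonds traded would balance out and that no driving force should tip the step either way. From that it inferred that the transition state would be central, with both carbon-carbon distances stretched and the forming one expected to be the slightly longer of the two.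

Now to the optimised saddle point, beginning with the methyl group in flight. How long is the bond being given up? The structure has C3-C8 measuring 2.15 Å at the transition state, against C3-C8 measuring 1.53 Å at the reactant end of the path. The blind forecast of 2.10 Å for C3-C8 at the transition state was 0.05 Å too short, which counts as a hit. On the other side of C8 you find C8-C4 measuring 2.37 Å, and the path ends with C8-C4 measuring 1.54 Å at the product end of the path. For this contact, the blind forecast of 2.20 Å for C8-C4 at the transition state was 0.17 Å too short.

How far has each bond come? One convention before we answer: the bond orders are of Wiberg's kind, in the IAO basis and the charges are IAO charges, at B3LYP-D3(BJ)/def2-SVP. For the hydrogen, O9-H9 stands at 82% of its change in bond order at the transition state, and H9-N2 stands at 78% of its change in bond order. For the methyl group, C3-C8 stands at 52% of its change in bond order, while C8-C4 stands at 30% of its change in bond order. Over the whole set, on average the four forming and breaking bonds stand at 61% of their change in bond order. As to where the saddle point lies on the path, the blind forecast that the transition state would be central does not hold: the transition state is late.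

That leaves the height of the climb. You need the convention for the energies: the level is ωB97M-V/def2-TZVP//B3LYP-D3(BJ)/def2-SVP in the gas phase and the energies are given in electronic energy, unless something else is named; a barrier is counted from the complex of the two partners. Between the ends of the path the calculation finds a 9.0 kcal/mol reaction energy in electronic energy between the minima at the two ends of the path at ωB97M-V/def2-TZVP//B3LYP-D3(BJ)/def2-SVP in the gas phase. At this level and between these minima, the step lies uphill of the even balance that the forecaster assumed. How high is the saddle point? The computed answer is a barrier in electronic energy above the complex of the two partners at ωB97M-V/def2-TZVP//B3LYP-D3(BJ)/def2-SVP in the gas phase that comes to 72.6 kcal/mol. Set beside that number, the blind forecast of 55.0 kcal/mol for the barrier in electronic energy above the complex of the two partners at ωB97M-V/def2-TZVP//B3LYP-D3(BJ)/def2-SVP in the gas phase was 17.6 kcal/mol too low.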